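`CS[C:4](=[S:2])[O:1][c:6]1cccc(C(F)(F)F)c1`

What can be trusted before any energy is named? The drawing comes first. C4 carries a methylthio group, a double bond to S2 and a single bond to O1. O1 is bonded to C6, a carbon of a benzene ring, and a trifluoromethyl group stands meta to C6 on that ring. The step as drawn is `CS[C:4](=[S:2])[O:1][c:6]1cccc(C(F)(F)F)c1>>CS[C:4]([S:2][c:6]1cccc(C(F)(F)F)c1)=[O:1]`. Comparing the two sides, C6-S2 forms, C6-O1 breaks, O1-C4 rises to a double bond and C4-S2 drops to a single bond. The step drawn here, read from left to right, is a 1,3 shift of an aryl group from oxygen to sulfur in O-aryl thiono compounds.

What has to be known next? How high is the saddle point between the two ends, and is that height one number or several? A convention comes first. Unless something else is named, an energy here is an electronic energy at ωB97M-V/def2-TZVP on geometries from B3LYP-D3(BJ)/def2-SVP in the gas phase and a barrier is counted from the reactant at its lowest located minimum. On that footing the calculation arrives at a 40.9 kcal/mol barrier above the reactant at its lowest located minimum, in electronic energy at ωB97M-V/def2-TZVP//B3LYP-D3(BJ)/def2-SVP in the gas phase.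

Is a bare electronic energy the right quantity to quote? Including zero-point energy brings a 39.3 kcal/mol barrier above the reactant at its lowest located minimum, in electronic energy with zero-point energy at ωB97M-V/def2-TZVP//B3LYP-D3(BJ)/def2-SVP in the gas phase. The next kind of energy is enthalpy, with a 39.2 kcal/mol barrier above the reactant at its lowest located minimum, in enthalpy at ωB97M-V/def2-TZVP//B3LYP-D3(BJ)/def2-SVP in the gas phase. And free energy? Here the step has a 40.2 kcal/mol barrier above the reactant at its lowest located minimum, in free energy (harmonic, 1 atm) at ωB97M-V/def2-TZVP//B3LYP-D3(BJ)/def2-SVP in the gas phase.

The soft vibrations deserve a check of their own. The treatment of low modes after Grimme gives each vibration an entropy between that of a harmonic oscillator and that of a free rotor, closer to the rotor the softer the vibration, while zero-point energy and enthalpy stay harmonic. With that treatment the step shows a 39.6 kcal/mol barrier above the reactant at its lowest located minimum, in free energy (low modes after Grimme, 1 atm) at ωB97M-V/def2-TZVP//B3LYP-D3(BJ)/def2-SVP in the gas phase.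

What about the standard state? The harmonic free energy now stands as a 40.2 kcal/mol barrier above the reactant at its lowest located minimum, in free energy (harmonic, 1 M) at ωB97M-V/def2-TZVP//B3LYP-D3(BJ)/def2-SVP in the gas phase. The treatment after Grimme stands as a 39.6 kcal/mol barrier above the reactant at its lowest located minimum, in free energy (low modes after Grimme, 1 M) at ωB97M-V/def2-TZVP//B3LYP-D3(BJ)/def2-SVP in the gas phase.

Now leave the geometries alone and ask what the electronic method contributes. Keeping the structures of the saddle point and of the minima on both sides as B3LYP-D3(BJ)/def2-SVP gave them, the barrier in electronic energy above the reactant at its lowest located minimum in the gas phase is 39.7 kcal/mol at B3LYP-D3(BJ)/def2-SVP, 40.5 kcal/mol at PBE0-D3(BJ)/def2-SVP, 43.7 kcal/mol at ωB97X-D/def2-SVP, 41.4 kcal/mol at ωB97X-D/def2-TZVP and 40.9 kcal/mol at ωB97M-V/def2-TZVP. How far does each stand from the level that made the geometries? Set against B3LYP-D3(BJ)/def2-SVP, PBE0-D3(BJ)/def2-SVP//B3LYP-D3(BJ)/def2-SVP moves the barrier, counted from the reactant at its lowest located minimum, by 0.8 kcal/mol: the two values count as about the same; both barriers are in electronic energy in the gas phase. Next, set against B3LYP-D3(BJ)/def2-SVP, ωB97X-D/def2-SVP//B3LYP-D3(BJ)/def2-SVP raises the barrier, counted from the reactant at its lowest located minimum, by 4.0 kcal/mol; both barriers are in electronic energy in the gas phase. Then, set against B3LYP-D3(BJ)/def2-SVP, ωB97X-D/def2-TZVP//B3LYP-D3(BJ)/def2-SVP raises the barrier, counted from the reactant at its lowest located minimum, by 1.7 kcal/mol; both barriers are in electronic energy in the gas phase.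

Does a surrounding continuum change the count? Going from the gas phase to a conductor-like polarizable continuum model of toluene at B3LYP-D3(BJ)/def2-SVP, in electronic energy, moves the barrier, counted from the reactant at its lowest located minimum, by 0.5 kcal/mol: the two values count as about the same. In the same way, going from the gas phase to the SMD (solvation model based on density) continuum model of toluene at B3LYP-D3(BJ)/def2-SVP, in electronic energy, moves the barrier, counted from the reactant at its lowest located minimum, by 0.6 kcal/mol: the two values count as about the same. Finally, going from the gas phase to the SMD (solvation model based on density) continuum model of acetonitrile at B3LYP-D3(BJ)/def2-SVP, in electronic energy, raises the barrier, counted from the reactant at its lowest located minimum, by 1.2 kcal/mol.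

Where does the step lead? The step has a -13.4 kcal/mol reaction energy between the minima at the two ends of the path, in electronic energy at B3LYP-D3(BJ)/def2-SVP in the gas phase. The step shows a -14.9 kcal/mol reaction energy between the minima at the two ends of the path, in electronic energy at ωB97M-V/def2-TZVP//B3LYP-D3(BJ)/def2-SVP in the gas phase.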